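In `O=[C:4]=[C:1](Cl)Cl.C1COC([CH:7]=[O:3])O1>>O=[C:4]1[C:1](Cl)(Cl)[C@H:7](C2OCCO2)[O:3]1`, two chlorine atoms sit on C1, the end carbon of dichloroketene, and the neighbouring C4 is the central ketene carbon, which bears a doubly bonded oxygen atom. The partner is an aldehyde. Its carbonyl carbon C7 carries one hydrogen atom and the doubly bonded oxygen O3, and its remaining bond runs to a ring carbon that stands between two ring oxygen atoms. That ring is a dioxolane, with five atoms: three carbon and two oxygen. The end carbon of the ketene attaches to the aldehyde carbon as C1-C7 forms, and the central ketene carbon takes up the aldehyde oxygen as C4-O3 forms. Between the two ketene carbons, C1-C4 drops to a single bond; in the aldehyde, C7-O3 drops to a single bond. The product contains a new ring of four atoms, three carbon and one oxygen. In it, C1 bears the two chlorine atoms, C4 is a carbonyl carbon, and C7, a stereocentre as drawn, bears a hydrogen atom and the dioxolane ring.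

As drawn, this reaction is a [2+2] cycloaddition of a ketene with a carbonyl compound to a beta-lactone; a card (the numbers of one class's reactions, counted together) of that class is counted over 43 such reactions that we have computed ourselves; they all pair dichloroketene, or a ketene with a methyl group and a further group on its end carbon, with an aliphatic aldehyde. The level is ωB97M-V/def2-TZVP//B3LYP-D3(BJ)/def2-SVP in the gas phase, the energies are electronic, and a barrier counts from the separated molecules. From 14.8 kcal/mol to 26.1 kcal/mol run the middle eight tenths of the card's barriers; the median of all is 20.5 kcal/mol. Tried on its own members, each left out in turn, the median of the others misses the calculated barrier by 3.4 kcal/mol on the mean; 37% of these estimates lie within two kcal/mol. Estimated from the other members alone, this reaction's barrier is 20.5 kcal/mol. This reaction's own calculation finds a barrier of 19.8 kcal/mol. Held against the range that eight in ten of the card's barriers fill, this barrier lies inside it. At 0.7 kcal/mol too high, the estimate's miss is smaller than the card's mean error of 3.4 kcal/mol. At the saddle point, C1-C7: between 2.11 Å and 2.60 Å in eight of ten of the card's reactions, 2.39 Å by the card's estimate, 2.60 Å in the calculation; C4-O3: between 1.58 Å and 2.08 Å in eight of ten of the card's reactions, 1.86 Å by the card's estimate, 1.56 Å in the calculation.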